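`CS(=O)(=O)[N:6]=[N+:9]=[N-:1].C/[CH:5]=[CH:3]/CC#N`

Five atoms make up the ring in which the bonds change: N6, N9, N1, C3 and C5. Nothing is taken on trust here, and that begins with the drawing. The reaction as drawn is `CS(=O)(=O)[N:6]=[N+:9]=[N-:1].C/[CH:5]=[CH:3]/CC#N>>CS(=O)(=O)[N:6]1[N:9]=[N:1][C@H:3](CC#N)[C@H:5]1C`.

Three of the five atoms, N6, N9 and N1, are the azide chain of `CS(=O)(=O)[N:6]=[N+:9]=[N-:1]`, and N6 carries the sulfonyl group. The other two, C5 and C3, are the ends of the carbon-carbon double bond of `C/[CH:5]=[CH:3]/CC#N`. C5 bears a methyl group and C3 bears the cyanomethyl group.

As drawn, from left to right, this step is a 1,3-dipolar cycloaddition of an azide to an alkene.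

The bookkeeping deserves a check. Two bonds form: N6-C5 closes one side of the ring and N1-C3 closes the other. C5-C3 drops to a single bond, and so does N6-N9. The labels deserve a second reading as well. N6, the nitrogen with the sulfonyl group, meets C5, the carbon with the methyl group; N1, the terminal nitrogen, meets C3, the carbon with the cyanomethyl group. In the drawn product, N6 has three neighbours: its sulfur, N9 and C5. A double bond joins N9 and N1.

The drawing holds no energy and no distance. Terms come first: unless the sentence names something else, read every energy as electronic energy at B3LYP-D3(BJ)/def2-SVP in the gas phase and every barrier as measured from the complex of the two partners. The same care goes for the bonds: bond orders are Wiberg bond orders in the IAO basis and charges are IAO charges. The path runs in one stage.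

How far apart are N6 and C5, and N1 and C3, at a point on the climb? At 27% of the stretch of the path in which the bonds change, the electronic energy at B3LYP-D3(BJ)/def2-SVP in the gas phase is 19.3 kcal/mol above the complex of the two partners, with N6-C5 at 2.29 Å (bond order 0.16), N1-C3 at 2.36 Å (0.18).

Where does the transition state lie? The transition state is reached at 42% of the stretch of the path in which the bonds change.

How high is it? The calculation finds a barrier of 21.1 kcal/mol above the complex of the two partners, in electronic energy at B3LYP-D3(BJ)/def2-SVP in the gas phase.

What does a second method say on the same geometry? It gives a barrier of 24.5 kcal/mol above the complex of the two partners, in electronic energy at ωB97M-V/def2-TZVP//B3LYP-D3(BJ)/def2-SVP in the gas phase.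

And how much of the change in bond order do N6-C5 and N1-C3 show at that point? At the transition state the two forming bonds stand, on average, at 33% of their change in bond order; under 40% counts as early and over 60% as late, so it is early; the per cent of the stretch measures something else, the place on the way.

How long are N6-C5 and N1-C3 beyond the saddle point? At 97% of the stretch of the path in which the bonds change, the electronic energy at B3LYP-D3(BJ)/def2-SVP in the gas phase is 8.9 kcal/mol below the complex of the two partners, with N6-C5 at 1.62 Å (bond order 0.85), N1-C3 at 1.55 Å (0.94).

Is that all? The point at 97% of that stretch is not the path's end: its energy stands 10.2 kcal/mol above the minimum at the product end of the path. The step has a reaction energy of -19.1 kcal/mol between the minima at the two ends of the path, in electronic energy at B3LYP-D3(BJ)/def2-SVP in the gas phase.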